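Start with what you can read off the drawing. In `CC(C)(C)[C:7]#[N+:6][N-:5]C`, C7 carries a tert-butyl group and N5 carries a methyl group, with N6 standing between them. The partner `CS[C:8]#[CH:1]` has a methylthio group on C8, and C1 bears a hydrogen. Which bonds must form? Read the whole step: `CC(C)(C)[C:7]#[N+:6][N-:5]C.CS[C:8]#[CH:1]>>CS[c:8]1[c:7](C(C)(C)C)[n:6][n:5](C)[cH:1]1`. C7-C8 forms, N5-C1 forms, and a five-membered ring closes.

What is changed? Put a methyl group on C8 in place of the methylthio group and you have the other partner, `C[C:8]#[CH:1]`. Nothing else differs. The change sits directly on C8, one of the atoms that receives a new bond, and in the ring C8 stands next to C7 with its tert-butyl group.

What should such a swap do? From the structures one would expect the methylthio group to disturb the frontier orbitals of the alkyne more strongly than the methyl group would. The forecaster reasoned that the sulfur lone pair would conjugate with the alkyne and make C1 more nucleophilic. It reasoned that empty orbitals on sulfur would lower the vacant level of the alkyne, with the larger coefficient at C8. The forecaster argued that C7 would then pair better with C8, and that N5 would pair better with C1. The forecaster judged that the room taken up by the methylthio group would leave this electronic gain standing. The forecaster concluded that the methylthio member should have the lower barrier, and it guessed the size of the gap as well.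

The level is ωB97M-V/def2-TZVP//B3LYP-D3(BJ)/def2-SVP in the gas phase, the energies are given in electronic energy and a barrier is counted from the complex of the two partners, unless something else is named. The blind forecast that the methylthio member would have the lower barrier holds: the barrier in electronic energy above the complex of the two partners at ωB97M-V/def2-TZVP//B3LYP-D3(BJ)/def2-SVP in the gas phase for the methyl member, 14.5 kcal/mol, is higher than that for the methylthio member, 8.2 kcal/mol. Now the size of the gap. The blind forecast of 2.5 kcal/mol for the gap by which the methylthio member would lie below the other, both barriers taken in electronic energy above the complex of the two partners at ωB97M-V/def2-TZVP//B3LYP-D3(BJ)/def2-SVP in the gas phase, came out 3.8 kcal/mol too small. Read from one member to the other, the barrier in electronic energy above the complex of the two partners at ωB97M-V/def2-TZVP//B3LYP-D3(BJ)/def2-SVP in the gas phase of the methylthio member lies 6.3 kcal/mol below that of the methyl member.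

What do the two transition states look like? By bond order is meant the Wiberg bond order in the IAO basis, at B3LYP-D3(BJ)/def2-SVP. The group sits on C8. The bond to ask about is C7-C8, and then N5-C1. The optimised structures have lengths of 2.49 Å for C7-C8 and 2.29 Å for N5-C1 at the transition state of the methylthio member, and lengths of 2.44 Å for C7-C8 and 2.31 Å for N5-C1 at the transition state of the methyl member. Taking the bond at the substituted carbon, C7-C8 at the transition state of the methylthio member, 2.49 Å, is longer than that bond at the transition state of the methyl member, 2.44 Å. And the rest of the comparison? The two members are about the same in the N5-C1 distance, the share of its change in bond order that C7-C8 has made and the share of its change in bond order that N5-C1 has made, all at the transition state.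

How evenly do the two new bonds come on within each member? At the transition state of the methylthio member, N5-C1 and C7-C8 are about equally far along, and N5-C1 and C7-C8 are about equally far along at the transition state of the methyl member. Where on the path does the saddle point sit? The transition state is early in both members.

Where does the step end? The reaction energy in electronic energy between the minima at the two ends of the path at ωB97M-V/def2-TZVP//B3LYP-D3(BJ)/def2-SVP in the gas phase for the methyl member, -104.5 kcal/mol, is higher than that for the methylthio member, -107.0 kcal/mol.

One more look at the two barriers. The methylthio member has a barrier for the methylthio member of 6.4 kcal/mol in electronic energy above the complex of the two partners at B3LYP-D3(BJ)/def2-SVP in the gas phase. The methyl member has a barrier for the methyl member of 13.2 kcal/mol in electronic energy above the complex of the two partners at B3LYP-D3(BJ)/def2-SVP in the gas phase.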